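Question: how high is the barrier for the rearrangement `C[C:4]1([N:6]=[C:9]=O)[O:8][C:1]1(O)[NH2:3]>>C/[C:4](=[N:6]/[C:9](=O)[NH2:3])[C:1](O)=[O:8]`, and how does that number move when other levels are applied to the same set of optimised geometries?

The bonds come from the labelled structures. C9-N3 forms, which ties the amino nitrogen to the carbon of the isocyanate group. C1-N3 breaks, and the amino group thereby leaves the ring carbon that also carries the hydroxyl group. C4-O8 breaks, and the three-membered ring of C4, O8 and C1 in `C[C:4]1([N:6]=[C:9]=O)[O:8][C:1]1([NH2:3])O` opens. Three bonds change their order along the way. C9-N6 drops to a single bond. C4-N6 rises to a double bond. C1-O8 rises to a double bond, so C1 ends as the carbon of a carboxylic acid group in `C/[C:4](=[N:6]/[C:9]([NH2:3])=O)[C:1](=[O:8])O`. At the saddle point the reacting atoms form a ring of six atoms: C9, N3, C1, O8, C4 and N6.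

The saddle point and the minima on both sides of it were optimised at B3LYP-D3(BJ)/def2-SVP in the gas phase; every other level enters as a single point on those geometries. Two things are open. What barrier does each level assign to this step? By how much does each of the others depart from the value of the level that supplied the geometries?

A convention is needed for the energies: what follows is electronic energy at B3LYP-D3(BJ)/def2-SVP in the gas phase wherever nothing else is named, with each barrier counted from the minimum at the reactant end of the path.

The barriers come next, with the two small-basis levels named ahead of the two triple-zeta ones: on the geometries optimised at B3LYP-D3(BJ)/def2-SVP, the saddle point's and those of the minima on both sides, the barrier in electronic energy above the minimum at the reactant end of the path in the gas phase comes to 13.6 kcal/mol at B3LYP-D3(BJ)/def2-SVP, 14.5 kcal/mol at B3LYP/def2-SVP, 20.1 kcal/mol at M06-2X/def2-TZVP and 16.3 kcal/mol at ωB97M-V/def2-TZVP.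

The reaction energies take the same order of levels. The geometry's own level yields a reaction energy in electronic energy between the minima at the two ends of the path at B3LYP-D3(BJ)/def2-SVP in the gas phase that comes to -31.6 kcal/mol. Leaving the dispersion term out of the level's name, the calculation finds a reaction energy in electronic energy between the minima at the two ends of the path at B3LYP/def2-SVP//B3LYP-D3(BJ)/def2-SVP in the gas phase that comes to -31.4 kcal/mol. The third level returns a reaction energy in electronic energy between the minima at the two ends of the path at M06-2X/def2-TZVP//B3LYP-D3(BJ)/def2-SVP in the gas phase that comes to -26.8 kcal/mol. The fourth has a reaction energy in electronic energy between the minima at the two ends of the path at ωB97M-V/def2-TZVP//B3LYP-D3(BJ)/def2-SVP in the gas phase that comes to -29.8 kcal/mol.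

Now the shifts of the barrier, level by level. Set against B3LYP-D3(BJ)/def2-SVP, B3LYP/def2-SVP//B3LYP-D3(BJ)/def2-SVP moves the barrier, counted from the minimum at the reactant end of the path, by 0.9 kcal/mol, which counts as about the same, both in electronic energy in the gas phase. Set against B3LYP-D3(BJ)/def2-SVP, M06-2X/def2-TZVP//B3LYP-D3(BJ)/def2-SVP raises the barrier, counted from the minimum at the reactant end of the path, by 6.5 kcal/mol, both in electronic energy in the gas phase. Set against B3LYP-D3(BJ)/def2-SVP, ωB97M-V/def2-TZVP//B3LYP-D3(BJ)/def2-SVP raises the barrier, counted from the minimum at the reactant end of the path, by 2.7 kcal/mol, both in electronic energy in the gas phase.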